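Seeing `CC[N+:6](=[CH2:4])[O-:3].CC(=O)[C:1](C)=[CH2:5]>>CC[N:6]1[CH2:4][C@:1](C)(C(C)=O)[CH2:5][O:3]1` on our board, the forecaster thought that C4 and O3 should add across the double bond between C1 and C5 in one single passage.

As drawn, from left to right, this step is a 1,3-dipolar cycloaddition of a nitrone to an alkene.

Partner A is `[CH2:4]=[N+:6]([O-:3])CC`, which bears O3, C4 and N6, and partner B is `[CH2:5]=[C:1](C)C(C)=O`, which bears C1 and C5.

Let us read the drawing slowly before we go on. N6 bears an ethyl group, and C4 is a bare methylene end. C1 carries a methyl group and an acetyl group, while C5 is the methylene end of the alkene. Two bonds form, C4-C1 and O3-C5, and the drawn product holds a ring of five atoms: N6, C4, C1, C5 and O3. C4-N6 drops to a single bond, and so does C1-C5. C1 ends up with four carbon neighbours.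

Now back to the forecaster, who went on from there to a barrier. The forecaster mistook C4 for the more nucleophilic end of partner A and O3 for the less nucleophilic one, though in a nitrone the oxygen is the nucleophilic end. The forecaster judged partner B electron-poor because of its conjugated ketone, and it thought C5 the carbon best able to accept electron density. To the forecaster, on that mistaken view of the nitrone, the pairing of C4 with C1 was the electronically less natural one. The forecaster thought C1 a hard carbon to reach as well, because it would become a quaternary centre. On both counts the forecaster expected a barrier above that of an ordinary nitrone addition.

The same reasoning went on to the lengths. The forecaster reasoned that this supposed mismatch would weaken any push toward strongly unequal bonds. The forecaster expected the two forming bonds to be close in length, with C4-C1 a little longer than O3-C5. Both bonds should be clearly engaged yet short of single-bond values, and the forecaster judged the transition state central.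

Now we leave the whiteboard sketch and open the calculation. The level is ωB97M-V/def2-TZVP//B3LYP-D3(BJ)/def2-SVP in the gas phase, the energies are given in electronic energy and a barrier is counted from the separated molecules, unless something else is named.

We begin at the saddle point itself, which carries a single imaginary frequency of 400i cm-1. Along the path the bonds change in one stage. The optimised structure is endo, with the acetyl carbonyl group s-cis to the reacting C1-C5 double bond, and the reacting atoms form a ring of five atoms.

How high is the climb to that point? We can ask first what it costs to bend each partner into shape, and here the electronic distortion energy of partner A at B3LYP-D3(BJ)/def2-SVP in the gas phase, 13.7 kcal/mol, and that of partner B, 12.7 kcal/mol, are about the same. We then let the bent partners meet: the 13.7 kcal/mol of electronic energy to distort partner A, the 12.7 kcal/mol of electronic energy to distort partner B and the electronic interaction energy of -23.0 kcal/mol between them add up to the barrier of 3.4 kcal/mol in electronic energy above the separated molecules at B3LYP-D3(BJ)/def2-SVP in the gas phase. The climb we want to judge comes out as a barrier of 8.7 kcal/mol at ωB97M-V/def2-TZVP//B3LYP-D3(BJ)/def2-SVP in the gas phase, in electronic energy, above the separated molecules. The blind forecast of 20.0 kcal/mol for the barrier in electronic energy above the separated molecules at ωB97M-V/def2-TZVP//B3LYP-D3(BJ)/def2-SVP in the gas phase lies 11.3 kcal/mol over the calculated value. Across the whole step we have a -29.6 kcal/mol reaction energy at ωB97M-V/def2-TZVP//B3LYP-D3(BJ)/def2-SVP in the gas phase, in electronic energy, between the separate, relaxed molecules of the two sides.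

Let us go back to the saddle point and take the new bonds one at a time. The optimised structure has C4-C1 at 2.26 Å at the transition state. The forecast of 2.25 Å for C4-C1 is 0.01 Å shorter than the calculated value and counts as a hit. The closed ring has C4-C1 at 1.58 Å at the product end of the path.

We move across the ring to the other new bond, where the calculation places O3-C5 at 1.91 Å at the transition state. The forecast of 2.15 Å for O3-C5 is 0.24 Å longer than the calculated value. The two forming bonds thus differ more in length than the forecaster expected. In the product we find O3-C5 at 1.43 Å at the product end of the path.

Lengths are one ruler, and we want a second one. Bond orders are Wiberg bond orders in the IAO basis and charges are IAO charges, at B3LYP-D3(BJ)/def2-SVP. The new bonds at the saddle point show a bond order of 0.33 for C4-C1 at the transition state and a bond order of 0.49 for O3-C5. The old frame shows a bond order of 1.42 for C4-N6, a bond order of 1.37 for C1-C5 and a bond order of 1.17 for N6-O3. Between the two molecules, partner A has given up 0.08 e of charge at the transition state, and partner B has taken up 0.08 e of charge at the transition state.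

We can also watch the motion over the saddle. C4-C1 makes up 53% of the stretching of the two forming bonds in the imaginary mode, and O3-C5 makes up 47% of the stretching of the two forming bonds in the imaginary mode.

How far have the new bonds come by this point? C4-C1 stands at 34% of its change in bond order at the transition state, and O3-C5 stands at 49% of its change in bond order. On average the two forming bonds stand at 42% of their change in bond order.

That leaves the look of the saddle point as a whole: the blind forecast that the transition state would be central holds: the transition state is central.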